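Which bonds have to be made and broken when this ylide meets this aldehyde, and how high is the barrier?

The bonds to make and to break can be read off the drawn reaction, `C/[N+:6]([CH2-:5])=[CH:9]\C#N.C/[CH:3]=[CH:7]/C=O>>C[N:6]1[CH2:5][C@@H:3](C)[C@H:7](C=O)[C@@H:9]1C#N`. The step drawn here, read from left to right, is a 1,3-dipolar cycloaddition of an azomethine ylide to an alkene.

Take the ylide. Its three-atom core runs C5, N6, C9. C5 is a methylene end with a formal negative charge. N6 bears a methyl group and a formal positive charge, and a double bond joins it to C9, which bears one hydrogen and a cyano group. The partner is an unsaturated aldehyde, drawn trans about the double bond between C3 and C7. C3 bears a methyl group and one hydrogen; C7 bears one hydrogen and the formyl group.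

Now the bonds. Two bonds form: C9-C7 joins the cyano-bearing carbon of the ylide to the formyl-bearing carbon of the aldehyde, and C5-C3 joins the methylene end to the methyl-bearing carbon of the aldehyde. C7-C3 drops to a single bond. No bond breaks, and every atom of both molecules ends up in the product. The transition state of this step is endo, with the formyl group s-cis to the reacting double bond between C3 and C7.

New in the product is a five-membered ring of N6, C5, C3, C7 and C9, and both formal charges are gone. N6 now has three single bonds, one of them to its methyl group, and C3, C7 and C9 are drawn as stereocentres.

Electronic energies in the gas phase, barriers from the complex of the two partners; both levels on geometries from B3LYP-D3(BJ)/def2-SVP. The two molecules first bind to a complex that lies 9.6 kcal/mol below them at B3LYP-D3(BJ)/def2-SVP; the saddle point lies above that complex and 6.9 kcal/mol below the separated molecules: hence the barriers here count from the complex. Keep basis-set superposition in mind: with a double-zeta basis, partners that sit close use each other's basis functions, so the complex and the saddle point both come out a few kcal/mol too low relative to the separated molecules. 2.7 kcal/mol at B3LYP-D3(BJ)/def2-SVP, 4.7 kcal/mol at ωB97M-V/def2-TZVP: this step's barrier moves by +2.0 kcal/mol between the two. Among the 308 steps of its class computed alike the median move is +1.5 kcal/mol; between +0.4 kcal/mol and +2.5 kcal/mol lie eight of ten: this step lies inside that span. For a next step of this class computed alike: add the class's median to the barrier at B3LYP-D3(BJ)/def2-SVP and allow for 1.1 kcal/mol: in eight of ten or more of these steps the sum lay that near the barrier at ωB97M-V/def2-TZVP. This step's own sum, 4.2 kcal/mol, misses its barrier at ωB97M-V/def2-TZVP by 0.5 kcal/mol: within the allowance; taken as it is, the barrier at B3LYP-D3(BJ)/def2-SVP misses that at ωB97M-V/def2-TZVP by 2.0 kcal/mol; this step is one of the 308 steps counted.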